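In `CC[N+:2](=[CH2:5])[O-:3].COC(=O)C[C:6]#[CH:8]>>CC[N:2]1[CH2:5][CH:8]=[C:6](CC(=O)OC)[O:3]1`, an ethyl group sits on N2, the nitrogen of a nitrone, which carries a formal positive charge; N2 is doubly bonded to the methylene carbon C5 and singly bonded to O3, the oxygen with the formal negative charge. The other molecule is a terminal alkyne: C8 bears a hydrogen, and C6 bears a methylene group that leads on to a methyl ester. Two bonds form, C5-C8 between the methylene end of the nitrone and the terminal carbon of the alkyne, and O3-C6 between the oxygen and the substituted carbon of the alkyne. C5-N2 drops to a single bond, and C8-C6 drops to a double bond. The product holds a new ring of five atoms with one carbon-carbon double bond, and neither its nitrogen nor its oxygen carries a formal charge. C6 is now an alkene carbon bearing oxygen, and C8 an alkene carbon bearing hydrogen.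

For this reaction's class there is a card (the numbers of one class's reactions, counted together), made from 55 reactions that we computed ourselves; as drawn, each is a 1,3-dipolar cycloaddition of a nitrone to an alkyne; they all pair a nitrone with a terminal alkyne; the card takes, of each reaction, the path that bonds the substituted carbon of the alkyne to the oxygen end of the dipole. The setting: electronic energy, ωB97M-V/def2-TZVP//B3LYP-D3(BJ)/def2-SVP, the gas phase; a barrier is measured from the separated molecules. Half of the card's barriers lie under 10.6 kcal/mol, half over it; the middle eight tenths reach from 8.0 kcal/mol to 12.7 kcal/mol. With each member left out in turn, the median of the others misses its barrier by 1.5 kcal/mol on the mean and comes within two kcal/mol for 67% of them. This reaction's own estimate, made without it, is 10.6 kcal/mol. This reaction's barrier from the calculation itself is 8.6 kcal/mol. This barrier lies inside the span in which eight of ten of the card's barriers lie. By 2.0 kcal/mol the estimate is too high: a miss larger than the card's mean error, 1.5 kcal/mol. At the saddle point, in eight of ten of the card's reactions C5-C8 measures between 2.13 Å and 2.20 Å; the card's estimate is 2.16 Å, the calculated length 2.16 Å; in eight of ten of the card's reactions O3-C6 measures between 2.07 Å and 2.24 Å; the card's estimate is 2.16 Å, the calculated length 2.16 Å.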